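In `COC(=O)[C:11]1=[CH:4][C@@H:5]2[C:1](=O)[O:3][C@H:2]1[C:8](c1cccs1)=[CH:9]2>>COC(=O)[c:11]1[cH:4][cH:5][cH:9][c:8](-c2cccs2)[cH:2]1.O=[C:1]=[O:3]` the bonds that have to be broken are C5-C1 and C2-O3. As drawn, from left to right, this step is a retro-Diels-Alder loss of carbon dioxide from the bicyclic adduct of a 2-pyrone and an alkyne. The reactant `COC(=O)[C:11]1=[CH:4][C@H:5]2[CH:9]=[C:8](c3cccs3)[C@@H:2]1[O:3][C:1]2=O` is a bicycle whose two bridgeheads, C5 and C2, each carry one hydrogen and are joined by three bridges of two atoms. One bridge is a lactone: C5 is bonded to the carbonyl carbon C1, C1 to the ring oxygen O3, and O3 to C2. The second bridge holds the double bond C4-C11, with C4 bonded to C5 and C11 to C2; C4 carries a hydrogen and C11 the methyl ester group. The third bridge holds the double bond C9-C8, with C9 bonded to C5 and C8 to C2; C9 carries a hydrogen and C8 a thiophene ring, attached through the ring carbon next to sulfur. The two substituted alkene carbons, C11 and C8, are both neighbours of C2, and the two that carry hydrogen, C4 and C9, are both neighbours of C5. With C5-C1 and C2-O3 gone, C1 leaves with its carbonyl oxygen and O3 as `O=[C:1]=[O:3]`, in which O3-C1 rises to a double bond. The two bridgeheads and the four alkene carbons now form the benzene ring of `COC(=O)[c:11]1[cH:4][cH:5][cH:9][c:8](-c2cccs2)[cH:2]1`, where the ester group and the thiophene ring stand meta to each other and C5 and C2 each bear hydrogen as their one substituent. Geometries from B3LYP-D3(BJ)/def2-SVP; on them electronic energies in the gas phase, barriers from the reactant at its lowest located minimum. From M06-2X/def2-TZVP to ωB97M-V/def2-TZVP this step's barrier goes from 20.6 kcal/mol to 20.3 kcal/mol: by -0.3 kcal/mol. The class's own record, 357 steps computed alike: a median move of -0.4 kcal/mol, eight of ten from -0.7 kcal/mol to -0.1 kcal/mol: this step lies inside that span. What carries over to a next step computed alike is the barrier at M06-2X/def2-TZVP plus the class's median, with an allowance of 0.3 kcal/mol, as an estimate of the barrier at ωB97M-V/def2-TZVP: eight of ten or more of the counted steps lay inside. Left as it stands, this step's 20.6 kcal/mol at M06-2X/def2-TZVP lies 0.3 kcal/mol from its barrier at ωB97M-V/def2-TZVP; once the median is added the distance is 0.1 kcal/mol (the sum: 20.2 kcal/mol): within the allowance. This step belongs to the 357 steps counted.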